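Three bonds are your concern here: in `C[Si](C)(C)C[CH2:1][C:4](=O)[N-:9][Br:3]>>C[Si](C)(C)C[CH2:1][N:9]=[C:4]=O.[Br-:3]`, C1-N9 forms, while C1-C4 and N9-Br3 break. As drawn, from left to right, this step is a Hofmann rearrangement of an N-haloamide anion to an isocyanate and a halide ion.

Now read the left side with me. C4 is the carbonyl carbon, bonded to its oxygen, to C1 and to N9. N9 bears the formal negative charge and holds Br3. C1 is a methylene carbon in the chain that runs on through a second methylene carbon to the silicon with its three methyl groups. Now the right side. C1 is bonded to N9, N9 to C4, and C4 keeps its oxygen, so the chain has moved from C4 onto N9. C4-N9 rises to a double bond, and Br3 stands alone as bromide with the negative charge. Notice that C1 and N9 each stand in two of these three bonds. C1 has to exchange C4 for N9 as its partner, and N9 has to give up Br3 while it stays bonded to C4.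

You have two things to settle: where the transition state lies, and whether the bonds change together or one after the other. For the numbers ahead, what follows is electronic energy at B3LYP-D3(BJ)/ma-def2-SVP (with p functions on hydrogen) in a conductor-like polarizable continuum model of water wherever nothing else is named, with each barrier counted from the minimum at the reactant end of the path; the geometries were optimised in that medium too. As for the wording, by bond order is meant the Wiberg bond order in the IAO basis.

Now walk the path from the reactant end. Keep your eye on C1, N9 and Br3: at 4% of the stretch of the path in which the bonds change the electronic energy at B3LYP-D3(BJ)/ma-def2-SVP (with p functions on hydrogen) in a conductor-like polarizable continuum model of water is 5.3 kcal/mol above the minimum at the reactant end of the path, with C1-N9 at 2.35 Å (bond order 0.04), C1-C4 at 1.58 Å (0.88), N9-Br3 at 2.17 Å (0.81).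

Where does the transition state lie? The transition state comes at 39% of the stretch of the path in which the bonds change. Look at C1, C4, N9 and Br3 there: at 39% of the stretch of the path in which the bonds change the electronic energy at B3LYP-D3(BJ)/ma-def2-SVP (with p functions on hydrogen) in a conductor-like polarizable continuum model of water is 13.3 kcal/mol above the minimum at the reactant end of the path, with C1-N9 at 2.13 Å (bond order 0.25), C1-C4 at 1.74 Å (0.57), N9-Br3 at 2.58 Å (0.31).

What does that climb cost you? The calculation puts it at a 13.3 kcal/mol barrier in electronic energy above the minimum at the reactant end of the path at B3LYP-D3(BJ)/ma-def2-SVP (with p functions on hydrogen) in a conductor-like polarizable continuum model of water. Beside it stands a 17.1 kcal/mol barrier in electronic energy above the minimum at the reactant end of the path at ωB97M-V/def2-TZVP//B3LYP-D3(BJ)/ma-def2-SVP (with p functions on hydrogen) in a conductor-like polarizable continuum model of water.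

How far have the bonds come at this saddle point as a whole? Judged by how far the bond changes have come at the transition state, 43% on average (under 40% early, over 60% late), the transition state is central; the per cent of the stretch says where it lies on the way, which is another measure. Which bond has moved further there, N9-Br3 or C1-N9? At the transition state, C1-N9 is less advanced than N9-Br3. And N9-Br3 against C1-C4? At the transition state, N9-Br3 is further along than C1-C4. The path runs in one stage.

At 39% of the stretch of the path in which the bonds change the path is not yet at its end: the energy there lies 57.1 kcal/mol above the minimum at the product end of the path. The step has a reaction energy in electronic energy between the minima at the two ends of the path at B3LYP-D3(BJ)/ma-def2-SVP (with p functions on hydrogen) in a conductor-like polarizable continuum model of water that comes to -43.8 kcal/mol.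

Do the bonds change together or one after the other? Along the path N9-Br3 changes before C1-N9. Bond by bond, N9-Br3 is half changed at 32% of the stretch of the path in which the bonds change, C1-C4 is half changed at 44% of that stretch, and C1-N9 is half changed at 59% of that stretch.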